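`[CH:3]#[N+:9][CH2-:6].C/[CH:8]=[CH:4]/Sc1ccccc1>>C[C@H:8]1[CH2:6][N:9]=[CH:3][C@@H:4]1Sc1ccccc1`

`[CH:3]#[N+:9][CH2-:6].C/[CH:4]=[CH:8]/C>>C[C@@H:4]1[CH:3]=[N:9][CH2:6][C@H:8]1C`

The pair shown is made of two reactions of a single class: each time, from left to right as drawn, a 1,3-dipolar cycloaddition of a nitrile ylide to an alkene.

The phenylthio member and the methyl member start from the same nitrile ylide, in which the terminal carbon C3 is triply bonded to the positively charged N9, and N9 carries the negatively charged methylene carbon C6. Beside the ylide, each left-hand side holds an open-chain alkene whose double bond joins C4 and C8, with a methyl group on C8. Each right-hand side holds one uncharged molecule, a ring of five atoms in the order C3, C4, C8, C6, N9. Two new bonds stand there, C3-C4 and C6-C8, and they close the ring. C4-C8 drops to a single bond, and the carbon-nitrogen triple bond of the ylide appears as a double bond in the ring. No pair of atoms bonded on the left-hand side is parted on the right-hand side. The one group that differs stands on C4: a phenylthio group, attached through sulfur, in the phenylthio member, and a methyl group in the methyl member. C4 is an atom whose bonds change. The group sits directly on it on each side: on an alkene carbon on the left-hand side, on a ring carbon between C3 and C8 on the right-hand side.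

The four numbers rest on the structures optimised in the gas phase; two reaction energies within 1.0 kcal/mol of each other are too close to call; otherwise the more negative one is named as the lower; the four reaction energies are electronic energies, computed at B3LYP-D3(BJ)/def2-SVP; for both members the reaction energy is taken between the separate, relaxed molecules of the two sides, right-hand side less left-hand side. The reaction energies in the gas phase are -70.1 kcal/mol (the phenylthio member) and -68.7 kcal/mol (the methyl member); the difference comes to 1.4 kcal/mol, and the lower value belongs to the phenylthio member. In a conductor-like polarizable continuum model of toluene, -69.7 kcal/mol is computed as the reaction energy of the phenylthio member, -68.5 kcal/mol as that of the methyl member; the phenylthio member's reaction energy is the lower of the two, by 1.2 kcal/mol. Run the methyl member's reaction forwards and the phenylthio member's backwards, on paper: the energy of that exchange is the methyl member's reaction energy less the phenylthio member's. Putting the conductor-like model of toluene in place of the gas phase shifts the phenylthio member's reaction energy by +0.4 kcal/mol and the methyl member's by +0.2 kcal/mol; the difference was +1.4 kcal/mol and becomes +1.2 kcal/mol: a change of 0.2 kcal/mol. From 315 reactions of this class 328 pairs were formed and counted: by size, reaction energies shift by 0.3 kcal/mol in the median and differences change by 0.2 kcal/mol; eight in ten differences change by no more than 0.3 kcal/mol; for the 225 pairs that can be ranked in the gas phase, the ranking in the conductor-like model of toluene is the same in 220, reversed in none and too close to call in 5; the pairs counted for the class include this pair. Given a further pair from this class, the difference in the gas phase serves as the estimate in the conductor-like model of toluene, to within 0.3 kcal/mol eight times out of ten; the lower member stays the lower in 220 of 225 pairs that can be ranked; single reaction energies are shifted more, but less than twice as much: 0.3 kcal/mol against 0.2 kcal/mol in the median; what is measured is the change of medium, not the error of the continuum model. The rule, applied to this pair, misses by 0.2 kcal/mol, within the 0.3 kcal/mol allowed; in the gas phase as in the conductor-like model of toluene, the lower reaction energy belongs to the phenylthio member.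

How often such an estimate holds was counted on some computed cases of the class; for further cases it may hold less often.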